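Two bonds have to break in `Cc1ccc(-[c:5]2[n:3][n:8][n:1](C)[n:6]2)cc1>>Cc1ccc([C:5]#[N+:6][N-:1]C)cc1.[N:3]#[N:8]`: C5-N3 and N1-N8, and no bond has to be made between atoms that are apart in the reactant. As drawn, from left to right, this step is a loss of dinitrogen from a 2-substituted tetrazole to a nitrile imine. The reactant `Cc1ccc(-[c:5]2[n:3][n:8][n:1](C)[n:6]2)cc1` is built on a five-membered ring of one carbon and four nitrogens, in the order C5, N3, N8, N1, N6. C5 carries a para-tolyl group; N1 carries a methyl group and has N8 and N6 as ring neighbours. N3 and N8 are adjacent, so breaking both bonds releases that pair as dinitrogen, `[N:3]#[N:8]`, with N8-N3 drawn as a triple bond. What is left of the ring is the open chain of `C[N-:1][N+:6]#[C:5]c1ccc(C)cc1`: C5-N6 is drawn as a triple bond, N6 bears a formal positive charge, and N1 bears a formal negative charge next to its methyl group. Geometries from B3LYP-D3(BJ)/def2-SVP; on them electronic energies in the gas phase, barriers from the minimum at the reactant end of the path. Between M06-2X/def2-TZVP and ωB97M-V/def2-TZVP this step's barrier moves by +1.1 kcal/mol: from 50.5 kcal/mol to 51.6 kcal/mol. Over 67 steps of the class, computed alike, that change has a median of +1.3 kcal/mol; its middle eight tenths run from +0.8 kcal/mol to +1.4 kcal/mol: this step lies inside that span. For a next step of this class computed alike, add the class's median to its barrier at M06-2X/def2-TZVP and allow 0.5 kcal/mol either way for the barrier at ωB97M-V/def2-TZVP: in the class itself that held for eight of ten or more of the steps. This step's own barriers, 50.5 kcal/mol at M06-2X/def2-TZVP and 51.6 kcal/mol at ωB97M-V/def2-TZVP, differ by 1.1 kcal/mol; counting the median in, the sum is 51.8 kcal/mol, the distance 0.2 kcal/mol: within the allowance. The 67 steps counted include this step.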